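Student: What happens to each bond when this sulfide meets this peracid, and how high is the barrier?

Tutor: Let us begin with the drawing: `C[S:1]CCc1ccco1.FC(F)(F)[C:2](=[O:9])[O:5][OH:6]>>C[S@:1](CCc1ccco1)=[O:6].FC(F)(F)[C:2]([OH:9])=[O:5]`. S1 carries a methyl group and a two-carbon chain, and that chain ends in a furan ring. In the peracid, C2 carries the trifluoromethyl group, is doubly bonded to O9 and is singly bonded to O5. O5 is joined to O6, and O6 carries H6. Reading across the arrow, S1-O6 forms and H6-O9 forms, while O6-H6 and O6-O5 break. On the drawing, O5-C2 rises to a double bond and C2-O9 drops to a single bond.

The step drawn here, read from left to right, is an oxidation of a sulfide or thiophene at sulfur by a peracid.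

The barrier is computed for the neutral sulfide and the neutral peracid in the gas phase, so it gives no rate, and this step alone does not show how a sulfide compares with its sulfoxide.

Before we look at any number, here is what a forecaster expected from these structures alone. The forecaster pictured the sulfur lone pair attacking along the axis of the oxygen-oxygen bond. The forecaster pictured H6 riding across a cyclic array from O6 to O9. The forecaster reasoned that the trifluoromethyl group would make the peroxide oxygen electrophilic, and that this should keep the barrier down. The forecaster reasoned that the weak O6-O5 would change before S1-O6. A soft sulfur and a strongly activated peracid should give an early transition state. The whole path should run in one stage, and the proton shift should complete on the far side of the transition state.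

Now to the calculation. What follows is electronic energy at B3LYP-D3(BJ)/def2-SVP in the gas phase, with each barrier counted from the complex of the two partners, wherever nothing else is named. Bond orders are Wiberg bond orders in the IAO basis and charges are IAO charges.

Where does the transition state lie? The transition state comes at 21% of the stretch of the path in which the bonds change. Keep your eye on S1-O6 and O6-O5 at this place: 21% into the stretch of the path in which the bonds change, the electronic energy at B3LYP-D3(BJ)/def2-SVP in the gas phase stands at 7.3 kcal/mol above the complex of the two partners; S1-O6 is 2.29 Å long (bond order 0.35), H6-O9 is 1.85 Å long (0.08), O6-H6 is 0.99 Å long (0.77), O6-O5 is 1.72 Å long (0.60).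

How high is that climb? The calculation reports a barrier that comes to 14.1 kcal/mol above the complex of the two partners, in electronic energy at ωB97M-V/def2-TZVP//B3LYP-D3(BJ)/def2-SVP in the gas phase. The path itself carries a barrier that comes to 7.3 kcal/mol above the complex of the two partners, in electronic energy at B3LYP-D3(BJ)/def2-SVP in the gas phase. The blind forecast of 12.0 kcal/mol for the barrier in electronic energy above the complex of the two partners at B3LYP-D3(BJ)/def2-SVP in the gas phase proved 4.7 kcal/mol too high. Turning to position, the blind forecast that the transition state would be early holds: the four forming and breaking bonds have made 18% of their change in bond order at the transition state, on average: by that measure (under 40% early, over 60% late) it is early; where it lies on the way, in per cent of the stretch, is another measure.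

Do the bonds change together or one after the other? Along the path S1-O6 changes before O6-H6. Along the path H6-O9 and O6-H6 change together. As for O6-O5 and S1-O6, the blind forecast that O6-O5 would change before S1-O6 along the path stays open: the calculation does not settle it. The forecast that the path would run in one stage holds: the path has a single stage.

Now watch H6 between O6 and O9: 100% into the stretch of the path in which the bonds change, the electronic energy at B3LYP-D3(BJ)/def2-SVP in the gas phase stands at 23.6 kcal/mol below the complex of the two partners; S1-O6 is 1.57 Å long (bond order 1.07), H6-O9 is 1.16 Å long (0.56), O6-H6 is 1.43 Å long (0.28), O6-O5 is 2.40 Å long (0.01).

The path goes on beyond the point at 100% of that stretch: the energy there is still 24.5 kcal/mol above the minimum at the product end of the path. The calculation assigns the step a reaction energy that comes to -48.1 kcal/mol between the minima at the two ends of the path, in electronic energy at B3LYP-D3(BJ)/def2-SVP in the gas phase. Oxidised sulfur needs a larger basis than def2-SVP. This step's reaction energy is better taken from ωB97M-V/def2-TZVP, which on the same geometries gives -57.1 kcal/mol.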